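Read the groups off the drawing: `CCC[C:4]#[N+:1][CH-:2]/[C:6](C(F)(F)F)=[N:5]/C>>CCC[c:4]1[n:1][cH:2][c:6](C(F)(F)F)[n:5]1C`. The step drawn here, read from left to right, is a ring closure of a C-imidoyl nitrile ylide to an imidazole. In the open-chain reactant, C4 carries a propyl group and is triple-bonded to N1, which bears the formal plus charge. N1 is bonded to C2, a carbon with one hydrogen and the formal minus charge. C2 is bonded to C6, which carries a trifluoromethyl group and is double-bonded to N5, and N5 carries a methyl group. C4 and N5 stand at the two ends of the five-atom chain, and the one new bond joins them: C4-N5 forms. The product has a five-membered ring made of these five atoms, and neither formal charge remains. Drawn with localised bonds, the ring has C4-N1 as a double bond, where the reactant has a triple bond. C2-C6 rises to a double bond, and C6-N5 drops to a single bond. In the product, N5 is a ring nitrogen bonded to three carbons: C4, C6 and the methyl carbon. N1 is a ring nitrogen with no substituent. Each barrier stands above the reactant at its lowest located minimum; a solvent model enters by single points alone, on the geometries optimised in the gas phase; barriers are told in electronic energy, at B3LYP-D3(BJ)/def2-SVP. The barrier of this step is 2.2 kcal/mol in the gas phase, 2.6 kcal/mol in a conductor-like polarizable continuum model of acetonitrile, and the shift is +0.4 kcal/mol. With 64 steps of this class counted, the shift of the barrier has +0.9 kcal/mol as its median and +0.4 kcal/mol to +1.3 kcal/mol as the span of eight in ten; this step, itself counted, lies at the lower edge of that span. When a further step of the class is taken up, to get the barrier in the conductor-like model of acetonitrile, add 0.9 kcal/mol to the one in the gas phase, plus or minus 0.5 kcal/mol (so far does the span reach from its median); such a margin leaves the continuum model's own error aside; at 0.5 kcal/mol the margin is over half of the median's 0.9 kcal/mol: the rule says which way the barrier shifts rather than how far. This step's barrier by the rule is 2.2 kcal/mol plus 0.9 kcal/mol, which is 3.1 kcal/mol; the calculation in the conductor-like model of acetonitrile gives 2.6 kcal/mol, a distance of 0.5 kcal/mol, inside the margin; without the 0.9 kcal/mol of the rule the gap is 0.4 kcal/mol, the smaller of the two: here the 0.9 kcal/mol takes the estimate further off.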